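`CC(C)(c1cccc(Cl)c1)[C:9]#[CH:4].C[S:2][OH:7]>>CC(C)(c1cccc(Cl)c1)/[CH:9]=[CH:4]/[S@:2](C)=[O:7]`

`COC(C)(C)[C:9]#[CH:4].C[S:2][OH:7]>>COC(C)(C)/[CH:9]=[CH:4]/[S@@:2](C)=[O:7]`

The two reactions shown share their class: either one, taken from left to right as drawn, is a syn addition of a sulfenic acid to an alkyne over five centres, giving the vinyl sulfoxide.

Same in both the 3-chlorophenyl member and the methoxy member: the sulfenic acid on the left-hand side, whose S2 carries a methyl group and O7, with H7 on O7. Beside it stands a terminal alkyne. C4 bears its hydrogen, C9 bears a saturated carbon with two methyl groups, and C9-C4 is drawn as a triple bond. The right-hand side of each member is one molecule, the vinyl sulfoxide.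

Now the changes, identical for both members. The right-hand side has C9-H7 and C4-S2, which the left-hand side lacks. O7-H7 is gone. C9-C4 is drawn as a double bond on the right-hand side. The sulfur-oxygen bond, single on the left-hand side, is drawn double on the right-hand side, and S2 is the one neighbour O7 has there.

The one changed group is the fourth substituent on the saturated carbon. In the 3-chlorophenyl member that carbon is bonded to a ring carbon of an aromatic ring, with the chlorine meta to that position. In the methoxy member it is bonded to an oxygen bearing a methyl group. On both sides the group stands on that saturated carbon, next to C9, which puts it one atom away from C9. The chlorine sits further off, out on the ring.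

Lower means further towards the negative; at 1.0 kcal/mol or less apart, two reaction energies are too close to call; both reaction energies are defined alike: the difference between the separate, relaxed molecules of the two sides, with the left-hand side subtracted; the same structures, those optimised at B3LYP-D3(BJ)/def2-SVP, are used at both levels; only the level changes; the reaction energies stay electronic and in the gas phase.

The 3-chlorophenyl member has a reaction energy of -28.3 kcal/mol at M06-2X/def2-TZVP, the methoxy member one of -29.5 kcal/mol, so that the methoxy member lies 1.2 kcal/mol lower.

Taken at ωB97M-V/def2-TZVP, the reaction energy is -31.3 kcal/mol in the 3-chlorophenyl member's case and -32.1 kcal/mol in the methoxy member's: a difference of 0.8 kcal/mol, too close to call.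

The difference, the methoxy member's reaction energy less the 3-chlorophenyl member's, is itself a reaction energy: that of a formal exchange, the methoxy member's reaction run forwards and the 3-chlorophenyl member's run backwards.

Putting ωB97M-V/def2-TZVP in place of M06-2X/def2-TZVP shifts the 3-chlorophenyl member's reaction energy by -3.0 kcal/mol and the methoxy member's by -2.6 kcal/mol; the difference between the two changes by 0.4 kcal/mol, from -1.2 kcal/mol to -0.8 kcal/mol.

For 279 counted pairs from 200 reactions of the class, 0.2 kcal/mol is the median size of a difference's change, 2.9 kcal/mol that of a reaction energy's shift; in eight pairs out of ten the change is 0.7 kcal/mol or less; 184 pairs can be ranked at M06-2X/def2-TZVP, and at ωB97M-V/def2-TZVP the ranking is unchanged in 170, reversed in none and lost, as too close, in 14; the pairs counted for the class include this pair.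

In the case of one more pair from this class, take the difference as it stands at M06-2X/def2-TZVP and use that value at ωB97M-V/def2-TZVP: eight pairs out of ten stay within 0.7 kcal/mol; of the 184 ranked pairs the ranking survives in 170; one reaction energy alone shifts by 2.9 kcal/mol in the median, at least double the 0.2 kcal/mol of a difference; the 0.7 kcal/mol reflects how the differences scatter, not how accurate either level is.

In this pair the difference changes by 0.4 kcal/mol, within the rule's 0.7 kcal/mol; at M06-2X/def2-TZVP the lower reaction energy belongs to the methoxy member; at ωB97M-V/def2-TZVP the call is too close.

How often such an estimate holds was counted on some computed cases of the class; for further cases it may hold less often.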